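The nitro member is drawn as `C/[N:1]=[C:6](\C(F)(F)F)[O:8][c:4]1ccc([N+](=O)[O-])cc1>>C[N:1]([C:6](C(F)(F)F)=[O:8])[c:4]1ccc([N+](=O)[O-])cc1`, the propanoyl member as `CCC(=O)c1cc[c:4]([O:8]/[C:6](C(F)(F)F)=[N:1]/C)cc1>>CCC(=O)c1cc[c:4]([N:1](C)[C:6](C(F)(F)F)=[O:8])cc1`. The pair shown is made of two reactions of a single class: each time, from left to right as drawn, a Chapman rearrangement.

One group separates the two members: the aryl ring of the nitro member carries a nitro group at the position where the aryl ring of the propanoyl member carries a propanoyl group. On the left-hand side of each reaction stands an aryl imidate. There C6 bears a trifluoromethyl group, a double bond to N1 and a single bond to O8; N1 bears a methyl group, and O8 links C6 to the ring carbon C4. On the right-hand side stands a tertiary amide. There N1 is bonded to the methyl group, to the carbonyl carbon C6 and to the ring carbon C4, and O8 is the carbonyl oxygen on C6. In both members the C4-N1 bond is new on the right-hand side, and the C4-O8 bond is gone. O8-C6 rises to a double bond, and C6-N1 drops to a single bond. The changed group stands on the ring carbon para to C4, on the left-hand side and the right-hand side alike, and three ring bonds separate that carbon from C4. The group therefore sits on no atom whose bonds change and next to none of them.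

Which member has the lower, that is the more negative, reaction energy is said only for differences above 1.0 kcal/mol; the reaction energies compared come from the single level B3LYP-D3(BJ)/def2-SVP, for the gas phase; both reaction energies are defined alike: the difference between the reactant and the product, each at its lowest located minimum, with the left-hand side subtracted; reactants and products keep the structures optimised at B3LYP-D3(BJ)/def2-SVP, where their harmonic frequencies are computed as well; in the free energies the temperature is 298.15 K and each molecule is an ideal gas at 1 atm. The nitro member's reaction energy in electronic energy amounts to -19.8 kcal/mol, the propanoyl member's to -20.7 kcal/mol, 0.9 kcal/mol from each other: no lower member is named. In free energy the nitro member shows a reaction energy of -19.1 kcal/mol, the propanoyl member one of -20.6 kcal/mol; the two differ by 1.5 kcal/mol, with the propanoyl member the lower. Run the propanoyl member's reaction forwards and the nitro member's backwards, on paper: the energy of that exchange is the propanoyl member's reaction energy less the nitro member's. From electronic energy to free energy, +0.7 kcal/mol is the shift of the nitro member's reaction energy and +0.1 kcal/mol that of the propanoyl member's; the difference between the two changes by 0.6 kcal/mol, from -0.9 kcal/mol to -1.5 kcal/mol. For 178 counted pairs from 132 reactions of the class, a pair's difference changes by a median of 0.5 kcal/mol, against 1.0 kcal/mol for a reaction energy alone, both as sizes; in eight pairs out of ten the change is 0.9 kcal/mol or less; 67 pairs can be ranked in electronic energy, and in free energy the ranking is unchanged in 55, reversed in none and lost, as too close, in 12; the pairs counted for the class include this pair. If a pair is a new one of this class, carry the difference in electronic energy over unchanged; eight times out of ten the difference in free energy lies within 0.9 kcal/mol of that; of the 67 ranked pairs the ranking survives in 55; one reaction energy alone shifts by 1.0 kcal/mol in the median, at least double the 0.5 kcal/mol of a difference; whether the harmonic treatment is right in itself, these counts do not say. Held against that rule, this pair's difference changes by 0.6 kcal/mol, within the rule's 0.9 kcal/mol; in electronic energy no lower member can be named, while in free energy the propanoyl member lies lower.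

How often such an estimate holds was counted on some computed cases of the class; for further cases it may hold less often.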